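In `CC(C)(C)[N:5]=[N+:2]=[N-:7].C/[CH:4]=[CH:6]\C=O>>CC(C)(C)[N:5]1[N:2]=[N:7][C@H:4](C)[C@@H:6]1C=O`, two bonds have to be made, N5-C6 and N7-C4. Nothing in the drawing comes apart entirely: N5-N2 drops to a single bond and C6-C4 drops to a single bond, each drawn double on the left.

The nitrogen N5 carries the tert-butyl group, C6 carries the carbonyl group and C4 the methyl group. N5, N2, N7, C4 and C6 end up in one ring of five atoms, with N2 and N7 joined by a double bond.

The step drawn here, read from left to right, is a 1,3-dipolar cycloaddition of an azide to an alkene.

What shape do the reacting atoms take at the saddle point? They form a ring of five atoms, and the carbonyl group on C6 is s-trans: its oxygen stands on the side of its bond to C6 away from the double bond C6-C4.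

How high is the saddle point above the two starting molecules? A height needs a convention. Unless something else is named, barriers are counted from the separated molecules and given in electronic energy, in the gas phase, at ωB97M-V/def2-TZVP//B3LYP-D3(BJ)/def2-SVP. On that footing the step faces a barrier of 19.2 kcal/mol at ωB97M-V/def2-TZVP//B3LYP-D3(BJ)/def2-SVP in the gas phase, in electronic energy, above the separated molecules.

Is that height one number, or does it move with the method used for the energy? The geometries can stay as they are while the energy is evaluated anew. On the geometries optimised at B3LYP-D3(BJ)/def2-SVP, the saddle point's and those of the minima on both sides, the barrier in electronic energy above the separated molecules in the gas phase comes to 13.5 kcal/mol at B3LYP-D3(BJ)/def2-SVP, 20.3 kcal/mol at B3LYP/6-31G(d), 17.5 kcal/mol at B3LYP-D3(BJ)/def2-TZVP, 16.3 kcal/mol at M06-2X/6-31G(d) and 19.2 kcal/mol at ωB97M-V/def2-TZVP.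

How large is each shift, measured from the level that supplied the geometries? Three comparisons settle that. From B3LYP-D3(BJ)/def2-SVP to B3LYP/6-31G(d)//B3LYP-D3(BJ)/def2-SVP the barrier, counted from the separated molecules, rises by 6.8 kcal/mol; both barriers are in electronic energy in the gas phase. Going to the next level, from B3LYP-D3(BJ)/def2-SVP to B3LYP-D3(BJ)/def2-TZVP//B3LYP-D3(BJ)/def2-SVP the barrier, counted from the separated molecules, rises by 4.0 kcal/mol; both barriers are in electronic energy in the gas phase. For the remaining one, from B3LYP-D3(BJ)/def2-SVP to M06-2X/6-31G(d)//B3LYP-D3(BJ)/def2-SVP the barrier, counted from the separated molecules, rises by 2.8 kcal/mol; both barriers are in electronic energy in the gas phase.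

Where does the step lead once the ring has closed? The path has a -15.4 kcal/mol reaction energy at B3LYP-D3(BJ)/def2-SVP in the gas phase, in electronic energy, between the minima at the two ends of the path. The calculation arrives at a -22.9 kcal/mol reaction energy at ωB97M-V/def2-TZVP//B3LYP-D3(BJ)/def2-SVP in the gas phase, in electronic energy, between the minima at the two ends of the path.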